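Which number should I quote as the barrier of this step?

Start with the two molecules, before any energy. In `CC(=O)[N-:6]/[N+:8](C)=[N:5]/C`, N6 carries the acetyl group and the formal negative charge, N8 carries a methyl group and the formal positive charge, and N5 carries a methyl group. In `C[Se][CH:1]=[CH2:9]`, C1 carries the methylseleno group and C9 is the methylene end. The whole step, as drawn, is `CC(=O)[N-:6]/[N+:8](C)=[N:5]/C.C[Se][CH:1]=[CH2:9]>>C[Se][C@H:1]1[N:5](C)[N:8](C)[N:6](C(C)=O)[CH2:9]1`. The step drawn here, read from left to right, is a 1,3-dipolar cycloaddition of an azimine to an alkene. N5-C1 and N6-C9 are the new bonds, N5-N8 drops to a single bond, and C1-C9 drops to a single bond. The product is a five-membered ring, and the transition state has the endo shape.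

Now the open questions. How high is this saddle point? Does its height stay put when the kind of energy changes, when the level of theory changes, or when the medium changes?

We need a convention first. The level is ωB97M-V/def2-TZVP//B3LYP-D3(BJ)/def2-SVP in the gas phase and the energies are given in electronic energy, unless something else is named; a barrier is counted from the separated molecules. On that footing, the calculation finds a 14.2 kcal/mol barrier in electronic energy above the separated molecules at ωB97M-V/def2-TZVP//B3LYP-D3(BJ)/def2-SVP in the gas phase.

Take the kinds of energy one at a time. The first stop is a 15.7 kcal/mol barrier in electronic energy with zero-point energy above the separated molecules at ωB97M-V/def2-TZVP//B3LYP-D3(BJ)/def2-SVP in the gas phase. The enthalpy of activation is the heat content of the saddle point minus that of the separated molecules, with vibrational and thermal terms counted in. For this saddle point, that gives a 15.1 kcal/mol barrier in enthalpy above the separated molecules at ωB97M-V/def2-TZVP//B3LYP-D3(BJ)/def2-SVP in the gas phase. Next comes a 29.3 kcal/mol barrier in free energy (harmonic, 1 atm) above the separated molecules at ωB97M-V/def2-TZVP//B3LYP-D3(BJ)/def2-SVP in the gas phase. Treating the low modes differently gives a 29.6 kcal/mol barrier in free energy (low modes after Grimme, 1 atm) above the separated molecules at ωB97M-V/def2-TZVP//B3LYP-D3(BJ)/def2-SVP in the gas phase. Changing the standard state leads to a 27.4 kcal/mol barrier in free energy (harmonic, 1 M) above the separated molecules at ωB97M-V/def2-TZVP//B3LYP-D3(BJ)/def2-SVP in the gas phase, and making both changes leads to a 27.7 kcal/mol barrier in free energy (low modes after Grimme, 1 M) above the separated molecules at ωB97M-V/def2-TZVP//B3LYP-D3(BJ)/def2-SVP in the gas phase.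

Now turn to the level of theory. Keeping the structures of the saddle point and of the minima on both sides as B3LYP-D3(BJ)/def2-SVP gave them, the barrier in electronic energy above the separated molecules in the gas phase is 6.5 kcal/mol at B3LYP-D3(BJ)/def2-SVP, 12.3 kcal/mol at B3LYP-D3(BJ)/def2-TZVP, 15.4 kcal/mol at ωB97X-D/def2-TZVP and 14.2 kcal/mol at ωB97M-V/def2-TZVP. Taken against the geometry's own level, set against B3LYP-D3(BJ)/def2-SVP, B3LYP-D3(BJ)/def2-TZVP//B3LYP-D3(BJ)/def2-SVP raises the barrier, counted from the separated molecules, by 5.8 kcal/mol, both in electronic energy in the gas phase. Likewise, set against B3LYP-D3(BJ)/def2-SVP, ωB97X-D/def2-TZVP//B3LYP-D3(BJ)/def2-SVP raises the barrier, counted from the separated molecules, by 8.9 kcal/mol, both in electronic energy in the gas phase.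

The medium comes last, with two solvents and two continuum models for each. For the first solvent, going from the gas phase to a conductor-like polarizable continuum model of acetonitrile at B3LYP-D3(BJ)/def2-SVP, in electronic energy, raises the barrier, counted from the separated molecules, by 4.2 kcal/mol, and going from the gas phase to the SMD (solvation model based on density) continuum model of acetonitrile at B3LYP-D3(BJ)/def2-SVP, in electronic energy, raises the barrier, counted from the separated molecules, by 3.1 kcal/mol. For the second, going from the gas phase to a conductor-like polarizable continuum model of toluene at B3LYP-D3(BJ)/def2-SVP, in electronic energy, raises the barrier, counted from the separated molecules, by 2.3 kcal/mol, while going from the gas phase to the SMD (solvation model based on density) continuum model of toluene at B3LYP-D3(BJ)/def2-SVP, in electronic energy, moves the barrier, counted from the separated molecules, by 0.9 kcal/mol, which counts as about the same.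

So each quoted barrier needs its kind of energy, zero, level and medium named beside it.

Finally, look at where the step leads. The ring closure brings a -28.2 kcal/mol reaction energy in electronic energy between the minima at the two ends of the path at B3LYP-D3(BJ)/def2-SVP in the gas phase. The step also shows a -30.7 kcal/mol reaction energy in electronic energy between the minima at the two ends of the path at ωB97M-V/def2-TZVP//B3LYP-D3(BJ)/def2-SVP in the gas phase.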